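I take the step as drawn: `c1(cccc(N(C(=O)[C:6]#[CH:1])[C@H](c2sccc2)C(=O)NC2CCCCC2)c1)C(F)(F)F.C([N:2]=[N+:5]=[N-:7])c1ccc(F)cc1>>C([C@H](N(C([c:6]1[cH:1][n:2](Cc2ccc(cc2)F)[n:5][n:7]1)=O)c1cc(C(F)(F)F)ccc1)c1sccc1)(NC1CCCCC1)=O`. C1-N2 forms. C6-N7 forms. Every atom of both reactants stands in the product, and a five-membered ring appears there. Read left to right, the step is a cycloaddition of an azide to a terminal alkyne that gives the 1,4-triazole.

Now I check the neighbours. C1 carries a hydrogen. C6 carries the amide carbonyl. The amide nitrogen bears the aryl ring with the trifluoromethyl group, along with the carbon that holds the thiophene ring and the cyclohexyl amide. N2 carries the fluorobenzyl methylene. N5 stands between N2 and N7, and N7 has no other neighbour. C1-C6, N2-N5 and N5-N7 are multiple bonds in the reactants, and each is a ring bond in the product. OrbMol v2 (a neural network potential) supplied both energies and geometries. The potential imitates ωB97M-V/def2-TZVPD. A small network trained on related steps at the potential's target DFT level corrected geometries and energies alike.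

I start with geometry. How long are the new bonds at the saddle point? I find C1-N2 at 2.09 Å and C6-N7 at 2.23 Å at the transition state. For comparison, the product has C1-N2 at 1.34 Å at the path's end and a C6-N7 distance of 1.36 Å in the path's last minimum.

Distances are settled, and I turn to bonding. Bond orders (Wiberg) and charges stem from GFN2-xTB. What do the new bonds show? The calculation finds a bond order of 0.27 for C1-N2 at the saddle point and a bond order of 0.22 for C6-N7. What about the alkyne unit? I note a bond order of 2.56 for C1-C6. And the azide chain? I note a bond order of 1.48 for N2-N5 and a bond order of 2.10 for N5-N7.

Which partner gives electrons? I can answer that directly. The fluorobenzyl azide has given up electron density at the saddle point. In turn, the substrate has taken up electron density at the saddle point.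

Only now do I ask about energy. Numbers mean gas-phase electronic energy, measured from the separated molecules. How high is the climb? I write down a 14.2 kcal/mol barrier. Where does the step finish? On the product side, I record a reaction energy that comes to -81.4 kcal/mol between the separate, relaxed molecules of both sides. The barrier belongs to one initial conformer. Not drawn is a hydrogen bond at the end, from a hydrogen on nitrogen to N7.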